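In `CC[N+:3](=[CH2:7])[O-:9].CN(C)/[CH:4]=[CH:2]/C#N>>CC[N:3]1[CH2:7][C@H:2](C#N)[C@@H:4](N(C)C)[O:9]1`, two bonds have to be made: C7-C2 and O9-C4. C7 is the methylene carbon of `[CH2:7]=[N+:3]([O-:9])CC`, doubly bonded to N3, which carries the ethyl group and the positive formal charge; O9, also bonded to N3, carries the negative formal charge. The other partner, `CN(C)/[CH:4]=[CH:2]/C#N`, has a double bond between C4, which bears the dimethylamino group, and C2, which bears the cyano group. C7-N3 drops to a single bond, and C2-C4 drops to a single bond in the same step. The product `CC[N:3]1[CH2:7][C@H:2](C#N)[C@@H:4](N(C)C)[O:9]1` carries no formal charge and holds a ring of five atoms, with N3, C7, C2, C4 and O9 joined in that sequence. As drawn, from left to right, this step is a 1,3-dipolar cycloaddition of a nitrone to an alkene.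

At the saddle point of this step, the reacting atoms form a ring of five atoms in the exo arrangement. That saddle point and the minima on both sides were optimised at B3LYP-D3(BJ)/def2-SVP, and each other level named here is a single point on those structures. How high is the barrier on this set of structures, and what is the reaction energy? How far do these two numbers differ from level to level?

Energies are given in electronic energy at B3LYP-D3(BJ)/def2-SVP in the gas phase and a barrier is counted from the separated molecules, unless something else is named. The level of the optimisation itself delivers a barrier of 9.4 kcal/mol above the separated molecules, in electronic energy at B3LYP-D3(BJ)/def2-SVP in the gas phase. For the two sides of the step, the calculation has a -20.6 kcal/mol reaction energy between the separate, relaxed molecules of the two sides, in electronic energy at B3LYP-D3(BJ)/def2-SVP in the gas phase.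

Three levels share one functional and step through three basis sets. The first of them returns a barrier of 10.5 kcal/mol above the separated molecules, in electronic energy at M06-2X/6-31G(d)//B3LYP-D3(BJ)/def2-SVP in the gas phase. In electronic energy in the gas phase, the change from B3LYP-D3(BJ)/def2-SVP to M06-2X/6-31G(d)//B3LYP-D3(BJ)/def2-SVP raises the barrier, counted from the separated molecules, by 1.1 kcal/mol. The two sides of the step stand at a -32.9 kcal/mol reaction energy between the separate, relaxed molecules of the two sides, in electronic energy at M06-2X/6-31G(d)//B3LYP-D3(BJ)/def2-SVP in the gas phase.

With the second basis set, the saddle point carries a barrier of 13.2 kcal/mol above the separated molecules, in electronic energy at M06-2X/6-311+G(d,p)//B3LYP-D3(BJ)/def2-SVP in the gas phase. In electronic energy in the gas phase, the change from B3LYP-D3(BJ)/def2-SVP to M06-2X/6-311+G(d,p)//B3LYP-D3(BJ)/def2-SVP raises the barrier, counted from the separated molecules, by 3.8 kcal/mol. The two sides are separated by a -27.9 kcal/mol reaction energy between the separate, relaxed molecules of the two sides, in electronic energy at M06-2X/6-311+G(d,p)//B3LYP-D3(BJ)/def2-SVP in the gas phase.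

The third basis set yields a barrier of 15.5 kcal/mol above the separated molecules, in electronic energy at M06-2X/def2-TZVP//B3LYP-D3(BJ)/def2-SVP in the gas phase. In electronic energy in the gas phase, the change from B3LYP-D3(BJ)/def2-SVP to M06-2X/def2-TZVP//B3LYP-D3(BJ)/def2-SVP raises the barrier, counted from the separated molecules, by 6.1 kcal/mol. Its single points on the two sides give a -25.3 kcal/mol reaction energy between the separate, relaxed molecules of the two sides, in electronic energy at M06-2X/def2-TZVP//B3LYP-D3(BJ)/def2-SVP in the gas phase.

One level remains, again a single point on the same structures. The saddle point there shows a barrier of 15.7 kcal/mol above the separated molecules, in electronic energy at ωB97X-D/def2-TZVP//B3LYP-D3(BJ)/def2-SVP in the gas phase. In electronic energy in the gas phase, the change from B3LYP-D3(BJ)/def2-SVP to ωB97X-D/def2-TZVP//B3LYP-D3(BJ)/def2-SVP raises the barrier, counted from the separated molecules, by 6.3 kcal/mol. For the two sides, the calculation closes with a -22.9 kcal/mol reaction energy between the separate, relaxed molecules of the two sides, in electronic energy at ωB97X-D/def2-TZVP//B3LYP-D3(BJ)/def2-SVP in the gas phase.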